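On seeing `C#CN(O)C(N)=O` beside `C#CO/C(N)=N/O`, the forecaster thought of an intramolecular shift of the ethynyl carbon from nitrogen to oxygen. The labelled reaction is `C#[C:6][N:5](O)[C:7](N)=[O:9]>>C#[C:6][O:9]/[C:7](N)=[N:5]/O`. Read off the drawn structures, C6-O9 forms and N5-C6 breaks. N5-C7 rises to a double bond. C7-O9 drops to a single bond. C7 keeps its three neighbours on both sides of the equation, and the reacting atoms C6, N5, C7 and O9 make up a ring of four atoms at the saddle point.

The forecaster pictured a tight arrangement in which the migrating carbon would be partly bonded to both termini at once. It reasoned that such a migration should be costly, since the migrating carbon would have to hold on to nitrogen and oxygen while bridging the gap between them. The forecaster argued that an ethynyl group should manage this better than an alkyl group, because its in-plane pi bond could feed the breaking and forming bonds. The forecaster held that the hydroxyl group on nitrogen would weaken the nitrogen-carbon bond, and that the amino group on the urea carbon would help to spread the charge. Even with these aids the forecaster expected a high barrier. The forecaster assumed that the two sides would lie close in energy, so it expected a central transition state. The migrating carbon was expected to stand almost equally distant from both termini. The forming bond was expected to be the slightly longer of the two, since the forecaster thought that it would begin from the greater separation.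

Now the geometry of the saddle point. The calculation gives 1.56 Å for C6-O9 and 1.67 Å for N5-C6 at the transition state. The guess that the forming bond would be the longer of the two does not hold. For the electronic side of that picture, the bond orders are of Wiberg's kind, in the IAO basis and the charges are IAO charges, at B3LYP-D3(BJ)/def2-SVP on the data set's geometries. The calculation gives C6-O9 with a bond order of 0.70 at the transition state and N5-C6 with a bond order of 0.63. The two bonds that stay in place appear as N5-C7 with a bond order of 1.35 and C7-O9 with a bond order of 1.20. On how far each has come: C6-O9 has made 64% of its change in bond order, and N5-C6 has made 46% of its change in bond order. As an average, the two forming and breaking bonds have made 55% of their change in bond order on average. The charges at the three atoms of the shift are given as C6 with a charge of 0.11 e, N5 with a charge of -0.10 e and O9 with a charge of -0.33 e.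

The next question is how high the saddle point stands. As a convention, unless something else is named, an energy here is an electronic energy at B3LYP-D3/TZVP in the gas phase, and a barrier is counted from the reactant as the data set optimised it on its own. The energies are the RGD1 data set's own, at B3LYP-D3/TZVP; the set assigned the saddle point to this reaction with a trained classifier and reports no path followed from it at a DFT level; bond orders and charges are ours, at B3LYP-D3(BJ)/def2-SVP on the data set's geometries. For the forward direction the calculation gives a barrier of 66.6 kcal/mol in electronic energy at B3LYP-D3/TZVP in the gas phase (above the reactant as the data set optimised it on its own). Between the two sides it gives a reaction energy of 23.4 kcal/mol in electronic energy at B3LYP-D3/TZVP in the gas phase (between the molecules of the two sides, each as the data set optimised it on its own). At this level the calculation puts the two sides further apart in energy than was forecast, with the product the higher. For the back reaction it gives a 43.2 kcal/mol reverse barrier in electronic energy at B3LYP-D3/TZVP in the gas phase (above the product as the data set optimised it on its own).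

The verdicts come item by item. On the height: the blind forecast of 45.0 kcal/mol for the barrier in electronic energy at B3LYP-D3/TZVP in the gas phase (above the reactant as the data set optimised it on its own) came out 21.6 kcal/mol too low. On the new bond to oxygen: the blind forecast of 1.92 Å for C6-O9 at the transition state came out 0.36 Å too long. On the bond to nitrogen: the forecast of 1.86 Å for N5-C6 came out 0.19 Å too long. On the position of the saddle point: the blind forecast that the transition state would be central holds: this is a central transition state.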